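The dimethoxymethyl member is drawn as `C[CH2:3][OH:4].COC(OC)/[CH:5]=[N:2]/C>>C[CH:3]=[O:4].COC(OC)[CH2:5][NH:2]C`, and the 3-pyridyl member as `C[CH2:3][OH:4].C/[N:2]=[CH:5]/c1cccnc1>>C[CH:3]=[O:4].C[NH:2][CH2:5]c1cccnc1`. One class holds both reactions shown: taken from left to right as drawn, either one is an uncatalysed transfer of two hydrogens from an alcohol to an imine.

Both members share the alcohol on the left-hand side, ethanol, and the aldehyde on the right-hand side, acetaldehyde; each left-hand side also holds an imine, and each right-hand side a secondary amine. In the alcohol, C3 carries O4 and H3, and O4 carries H4. In the imine, C5 is doubly bonded to N2. The right-hand side of each reaction has two bonds that the left-hand side lacks: H3-C5 and H4-N2. Two bonds of the left-hand side are gone: H3-C3 and O4-H4. C3-O4 rises to a double bond in the aldehyde, and C5-N2 drops to a single bond in the amine. The one changed group stands on C5, an atom whose bonds change, on both sides of each reaction. In the dimethoxymethyl member it is a carbon bearing two methoxy groups and one hydrogen; that carbon is bonded directly to C5, and the methoxy groups lie further off. In the 3-pyridyl member it is a six-membered ring joined to C5 through a ring carbon, and one further ring carbon lies between that atom and the ring nitrogen.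

The same structures, those optimised in the gas phase, are used in both media; both reaction energies are defined alike: the difference between the separate, relaxed molecules of the two sides, with the left-hand side subtracted; a difference of 1.0 kcal/mol or less is too close to call; above that, the lower reaction energy is the more negative or less positive one; what is compared throughout is the electronic reaction energy at B3LYP-D3(BJ)/def2-SVP. In the gas phase the dimethoxymethyl member shows a reaction energy of -9.1 kcal/mol, the 3-pyridyl member one of -2.7 kcal/mol; the two differ by 6.4 kcal/mol, with the dimethoxymethyl member the lower. In a conductor-like polarizable continuum model of toluene the reaction energy of the dimethoxymethyl member is -9.0 kcal/mol and that of the 3-pyridyl member -2.7 kcal/mol, so that the dimethoxymethyl member lies 6.3 kcal/mol lower. The difference, the 3-pyridyl member's reaction energy less the dimethoxymethyl member's, is itself a reaction energy: that of a formal exchange, the 3-pyridyl member's reaction run forwards and the dimethoxymethyl member's run backwards. On going from the gas phase to the conductor-like model of toluene the reaction energy of the dimethoxymethyl member shifts by +0.1 kcal/mol, the one of the 3-pyridyl member by 0.0 kcal/mol; the difference between the two changes by 0.1 kcal/mol, from +6.4 kcal/mol to +6.3 kcal/mol. In this class, where 133 pairs of 123 reactions are counted, the median sizes are 0.3 kcal/mol for the shift of a reaction energy and 0.3 kcal/mol for the change of a difference; in eight pairs out of ten the change stays at 0.5 kcal/mol or less; a lower member can be named in the gas phase in 91 pairs: in the conductor-like model of toluene the same member is lower in 91, the other in none, and the call is too close in none; this pair is part of that count. If a further pair from the class is to be judged, take the difference in the conductor-like model of toluene to be its value in the gas phase: within 0.5 kcal/mol of that value eight times out of ten; in 91 of the 91 ranked pairs the lower member stays the same; in this class one reaction energy alone shifts no more than a difference changes: 0.3 kcal/mol against 0.3 kcal/mol in the median; the accuracy of the continuum model is not what these counts test. This pair's own difference changes by 0.1 kcal/mol between the two settings, within the rule's 0.5 kcal/mol; the ranking is the same both times: the dimethoxymethyl member lies lower in the gas phase and in the conductor-like model of toluene.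

How often such an estimate holds was counted on some computed cases of the class; for further cases it may hold less often.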